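Let us start with what the forecaster could see, and what not. It had the two drawn structures, the list of bonds that change, the method and the medium. It had no energy, no length and no bond order from the calculation.

On the board we put `C[C:7](=O)[N+:2]1=[C-:8]C1>>C[C:7](=O)[C:8]1=[N:2]C1`. The reactant `C[C:7](=O)[N+:2]1=[C-:8]C1` is a three-membered ring. Its nitrogen N2 carries a formal positive charge and the acetyl group, and its neighbour C8 carries a formal negative charge. In the product `C[C:7](=O)[C:8]1=[N:2]C1` the acetyl group stands on C8, and neither atom bears a formal charge. So the acetyl carbon C7 moves from one ring atom to the next: C7-N2 breaks and C8-C7 forms.

Now the reasoning from the structures alone. The forecaster reasoned that the negatively charged C8 would be ready to attack the acyl carbon on its neighbour. It thought that the carbonyl group could take up electron density while C7 bridges the two ring atoms. In the forecaster's view N2 would give up the acyl group readily in order to shed its positive charge. It argued that the ring would keep the reacting atoms close, so that no extra cost should arise from bringing them into place. From all this the forecaster expected a low barrier. It pictured C7 sitting over the two ring atoms, and it expected the old bond to N2 to be only moderately stretched and the new bond to C8 to be still long. The forecaster assumed that the reactant would lie high above the product, so it expected an early transition state.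

We turn to the optimised saddle point, where the reacting atoms C7, C8 and N2 form a ring of three atoms, and the path runs in one stage. For the forming bond we find a C8-C7 distance of 1.74 Å at the transition state, against a C8-C7 distance of 1.49 Å at the product end of the path. The blind forecast of 2.05 Å for C8-C7 at the transition state came out 0.31 Å too long. The breaking bond starts from a C7-N2 distance of 1.42 Å at the reactant end of the path and comes to a C7-N2 distance of 1.64 Å at the transition state. On this second length, the forecast of 1.85 Å for C7-N2 came out 0.21 Å too long.

Next we ask how high the saddle point stands, and for that we fix our convention: barriers are counted from the minimum at the reactant end of the path; unless something else is named they are given in electronic energy, in the gas phase, at ωB97M-V/def2-TZVP//B3LYP-D3(BJ)/def2-SVP. Across the three methods, on the geometries optimised at B3LYP-D3(BJ)/def2-SVP, the saddle point's and those of the minima on both sides, the barrier in electronic energy above the minimum at the reactant end of the path in the gas phase comes to 27.6 kcal/mol at B3LYP-D3(BJ)/def2-SVP, 24.7 kcal/mol at M06-2X/def2-TZVP and 25.0 kcal/mol at ωB97M-V/def2-TZVP. As to the height, the blind forecast of 12.0 kcal/mol for the barrier in electronic energy above the minimum at the reactant end of the path at ωB97M-V/def2-TZVP//B3LYP-D3(BJ)/def2-SVP in the gas phase came out 13.0 kcal/mol too low.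

What remains is the bonding at the saddle point. For this we note that the bond orders are of Wiberg's kind, in the IAO basis and the charges are IAO charges, at B3LYP-D3(BJ)/def2-SVP. In these terms C8-C7 has made 53% of its change in bond order at the transition state, and C7-N2 has made 42% of its change in bond order. On average the two forming and breaking bonds stand at 47% of their change in bond order. Concerning the place of the saddle point on the path, the blind forecast that the transition state would be early does not hold: the saddle point is central.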